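Start with the drawing. The reaction is `C1C[N+:3]([O-:2])=[CH:1]C1.C[C:8](C)=[CH:7]C(F)(F)F>>C[C:8]1(C)[C@@H:1]2CCC[N:3]2[O:2][C@H:7]1C(F)(F)F`.

I read the left side atom by atom. C1 carries one hydrogen and is joined to N3 by a double bond. N3 has the formal plus charge. O2 sits on N3 and has the formal minus charge. C1 and N3 are members of a ring of five atoms, and three methylene groups complete it. The ring neighbour of C1 is a methylene group, and so is the ring neighbour of N3.

Now the other partner. C8 carries two methyl groups and no hydrogen. C7 carries one hydrogen and the trifluoromethyl group. C7 and C8 share the double bond.

As drawn, from left to right, this step is a 1,3-dipolar cycloaddition of a nitrone to an alkene.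

Two bonds form: C1-C8 and O2-C7. The new bond from C1 goes to the carbon with the two methyl groups. The new bond from O2 goes to the carbon with the trifluoromethyl group. C1-N3 drops to a single bond. C8-C7 drops to a single bond. In the drawn product, N3 and O2 carry no formal charge, and no double bond is left. That product holds two rings of five atoms, and they share the C1-N3 bond. C8 is now a ring carbon with both methyl groups. C7 is a ring carbon with its hydrogen and the trifluoromethyl group.

I need a yardstick for heights and one for bonds. For heights, energies are given in electronic energy at B3LYP-D3(BJ)/def2-SVP in the gas phase and a barrier is counted from the complex of the two partners, unless something else is named. For the bonds, the bond orders are of Wiberg's kind, in the IAO basis.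

Now I walk the path from the reactant end. The atoms to watch are C1 and C8, then O2 and C7. In the calculation, at 26% of the stretch of the path in which the bonds change, the electronic energy at B3LYP-D3(BJ)/def2-SVP in the gas phase is 14.4 kcal/mol above the complex of the two partners, with C1-C8 at 2.47 Å (bond order 0.13), O2-C7 at 2.29 Å (0.14).

Where does the transition state lie? By the calculation, the transition state comes at 53% of the stretch of the path in which the bonds change.

How high does it stand? The climb comes out as a barrier that comes to 20.8 kcal/mol in electronic energy above the complex of the two partners at B3LYP-D3(BJ)/def2-SVP in the gas phase. Beside it stands a barrier that comes to 23.3 kcal/mol in electronic energy above the complex of the two partners at ωB97M-V/def2-TZVP//B3LYP-D3(BJ)/def2-SVP in the gas phase.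

And how far have the two forming bonds come there? The two forming bonds have made 43% of their change in bond order at the transition state, on average: by that measure (under 40% early, over 60% late) it is central; where it lies on the way, in per cent of the stretch, is another measure. Along the path the bonds change in one stage. The transition state has the exo shape, with the trifluoromethyl group as reference, and its reacting atoms form a ring of five atoms.

I go back to C1-C8 and O2-C7. On the computed path, at 98% of the stretch of the path in which the bonds change, the electronic energy at B3LYP-D3(BJ)/def2-SVP in the gas phase is 6.0 kcal/mol below the complex of the two partners, with C1-C8 at 1.61 Å (bond order 0.92), O2-C7 at 1.51 Å (0.91).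

The point at 98% of that stretch is not the path's end: its energy stands 7.0 kcal/mol above the minimum at the product end of the path. The step has a reaction energy of -13.0 kcal/mol in electronic energy between the minima at the two ends of the path at B3LYP-D3(BJ)/def2-SVP in the gas phase.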